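On the board we have `C/[CH:1]=[C:7](\C)N[CH:3]=[O:10]>>C[CH:1]1[O:10][CH:3]2N[C:7]21C`, which we call the first reaction, and beside it `Oc1[nH]c[n:11][cH:4]1>>Oc1[nH][cH+][nH:11][c-:4]1`, which we call the second reaction. Do these two barriers keep their order, and do they keep their distance from each other, when we walk from electronic energy all the way to free energy?

Let us leave that question open and read the drawings. We begin on the left, with `C/[CH:1]=[C:7](\C)N[CH:3]=[O:10]`. This is an open chain. In the middle sits a nitrogen that bears one hydrogen. On one side of the nitrogen is a formyl group, made of the carbon C3 and its doubly bonded oxygen O10. On the other side is a carbon-carbon double bond. C7 is the alkene carbon attached to the nitrogen, and it also carries a methyl group. C1 is the other alkene carbon, with one hydrogen and a methyl group of its own.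

Now we look at what changes. C7-C3 forms, and C1-O10 forms. C7-C1 drops to a single bond, and C3-O10 drops to a single bond. At the saddle point the reacting atoms C1, C7, C3 and O10 form a ring of four atoms.

What we end with is `C[CH:1]1[O:10][CH:3]2N[C:7]21C`. The chain has become two fused rings. One ring has four members: C1, O10, C3 and C7. The other has three members: C3, the nitrogen and C7. The two rings share the new bond between C7 and C3. There is no double bond left in the drawing, both methyl groups are where they were, and the nitrogen still bears its hydrogen. The oxygen, which was at the end of the chain, is now a ring atom between two carbons.

We turn to the right side of the board, to `Oc1[nH]c[n:11][cH:4]1`. Here the ring is there from the start: five members, three carbons and two nitrogens, an imidazole with a hydroxyl group on one carbon. One nitrogen bears a hydrogen. The other nitrogen, N11, bears none. C4 is the ring carbon between N11 and the carbon with the hydroxyl group, and C4 carries the hydrogen H4.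

The change is a shift of that one hydrogen to the neighbouring ring atom. C4-H4 breaks, and N11-H4 forms. In `Oc1[nH][cH+][nH:11][c-:4]1` both nitrogens bear a hydrogen. C4 is drawn with a negative formal charge and bears no hydrogen. The carbon between the two nitrogens is drawn with a positive formal charge. The five-membered ring itself is still the same ring of the same five atoms, and the hydroxyl group has stayed in place.

Where are the two alike, and where are they apart, going by the drawings alone? Each molecule holds carbon, hydrogen, nitrogen and oxygen, and each has a nitrogen with a hydrogen on it. On the left two rings are closed from a chain and no formal charge appears on either side of the arrow. On the right no ring is closed or opened, and two formal charges appear in the product. On the left two bonds form and none is listed as breaking; on the right one bond forms and one breaks. There is much else that sets the two molecules apart, and we keep that in mind. For the bookkeeping that follows we note that in the second reaction a hydrogen is among the atoms whose bonds form or break, in the first reaction none is; both start from one molecule and end as one.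

Now we need energies, and with them a convention.

All barriers here stand at ωB97M-V/def2-TZVP on geometries from B3LYP-D3(BJ)/def2-SVP in the gas phase; each barrier is counted from the minimum at the reactant end of the path. Temperature 298.15 K; zero-point and thermal terms from the frequencies at B3LYP-D3(BJ)/def2-SVP. The first reaction's barrier in kcal/mol: electronic energy 87.2; with zero-point energy 85.0; enthalpy 84.6; free energy (harmonic, 1 atm) 85.9; free energy (low modes after Grimme, 1 M) 85.7. The barrier of the second reaction, kind by kind, in kcal/mol: 83.0 (electronic energy), 79.1 (with zero-point energy), 79.1 (enthalpy), 79.2 (free energy, harmonic, 1 atm), 79.2 (free energy, low modes after Grimme, 1 M).

We take the steps one at a time. What does the zero-point energy do to each barrier? In the calculation, adding zero-point energy moves the second reaction's barrier by -3.9 kcal/mol and the first reaction's by -2.2 kcal/mol: the second reaction's step is the lower by 1.7 kcal/mol.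

Next comes the move from enthalpy to free energy. From enthalpy to free energy (harmonic, 1 atm) the first reaction's barrier shifts by +1.3 kcal/mol and the second reaction's by +0.1 kcal/mol; 1.2 kcal/mol lies between the two steps, and the higher one is the first reaction's.

How do the two zero-point steps sit among other computed reactions of their own kind? Among the 4,051 computed reactions from one molecule with no hydrogen among the atoms whose bonds form or break the zero-point step has a median of -1.8 kcal/mol and its first and last tenth at -3.3 kcal/mol and -0.8 kcal/mol: the first reaction's, -2.2 kcal/mol, lies between these two tenths. -3.9 kcal/mol is the second reaction's zero-point step; the 2,900 computed reactions from one molecule with a hydrogen among the atoms whose bonds form or break have a median of -3.7 kcal/mol, with the first tenth at -5.5 kcal/mol and the last at -2.6 kcal/mol: it lies between the two tenths.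

One change of convention remains on the way, the standard state.

From 1 atm to 1 M neither free-energy barrier moves: in each reaction one species becomes one saddle point.

With that we come back to the question from the beginning: in electronic energy the first reaction's barrier is the higher by 4.2 kcal/mol, in free energy (low modes after Grimme, 1 M) by 6.5 kcal/mol: the gap has grown by 2.3 kcal/mol.

And across many such pairs, the zero-point step is the lower where a hydrogen is among the atoms whose bonds form or break, as in 81 of 100 pairs of this kind.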